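The ring of six atoms in which the bonds change stands on the right of this scheme: `F/[CH:4]=[CH:5]/[CH:1]=[CH2:7].CC(C)[CH:9]=[O:8]>>CC(C)[C@@H:9]1[C@@H:4](F)[CH:5]=[CH:1][CH2:7][O:8]1`. The step drawn here, read from left to right, is a hetero-Diels-Alder reaction of a diene with a heterodienophile.

On the left are two separate molecules. The diene `[CH2:7]=[CH:1]/[CH:5]=[CH:4]/F` is a chain of four carbons, with the double bonds C4-C5 and C1-C7 joined through the single bond C5-C1. One end of the chain, C4, bears a fluorine and a hydrogen, and the double bond C4-C5 is drawn with E geometry; the other end, C7, is a methylene end. The heterodienophile `CC(C)[CH:9]=[O:8]` is an aldehyde, whose carbon C9 carries an isopropyl group and a hydrogen and is double-bonded to O8.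

On the right stands one molecule, `CC(C)[C@H:9]1[O:8][CH2:7][CH:1]=[CH:5][C@@H:4]1F`, a six-membered ring of five carbons and one oxygen. Two bonds form: the new bond C4-C9 joins the fluorine-bearing end of the diene to the aldehyde carbon, and the new bond C7-O8 joins the methylene end to the aldehyde oxygen. C4-C5 drops to a single bond, C1-C7 drops to a single bond, and C9-O8 drops to a single bond. C5-C1 rises to a double bond. C4 and C9 are drawn on the right as two adjacent stereocentres of defined configuration. The transition state of the step is exo, with isopropyl as the reference group.

The class is one in which two molecules become one; each reaction energy is the difference between the separate, relaxed molecules of the two sides: what the product side has, less what the reactant side has; the geometries, the harmonic frequencies and the energies all come from one level, B3LYP-D3(BJ)/def2-SVP in the gas phase; free energies are for ideal gases at 298.15 K, each species at 1 atm. The electronic reaction energy of this step, -25.8 kcal/mol, becomes -6.5 kcal/mol in free energy: the correction amounts to +19.3 kcal/mol. Two molecules end as one, so free motion has turned into vibration: the entropy term alone comes to +15.4 kcal/mol; the remaining +3.9 kcal/mol of the correction comes from zero-point energy and thermal enthalpy. Across all classes, over 22,021 computed steps in which two molecules become one (none larger than 28 non-hydrogen atoms), +18.1 kcal/mol is the median correction, and from +16.1 kcal/mol to +19.7 kcal/mol lie four in five; without a class to go by, the estimate is the electronic reaction energy plus 18.1 kcal/mol, give or take 2.0 kcal/mol. The margin is too narrow for some kinds of joining, though, whose correction is only about 15 kcal/mol. In this class by itself 648 steps are counted: a median correction of +18.7 kcal/mol, with four in five from +17.1 kcal/mol to +19.4 kcal/mol; this step lies inside that range. For a further step of the class: add 18.7 kcal/mol to its electronic reaction energy to obtain the one in free energy; margin 1.6 kcal/mol (how far that range reaches from its median); neither margin says how accurate a reaction energy is at this level: each measures the spread of the correction. For this step the count of molecules alone leads to -7.7 kcal/mol, the calculation to -6.5 kcal/mol: a gap of 1.2 kcal/mol, inside the count's margin of 2.0 kcal/mol. By the class's rule the estimate is -25.8 kcal/mol plus 18.7 kcal/mol, or -7.1 kcal/mol: a gap of 0.6 kcal/mol to the computed -6.5 kcal/mol, inside that rule's margin of 1.6 kcal/mol; on this step the class's rule is the closer of the two.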